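`CN(C)c1ccc(N2Cc3cc[c:3]([Br:5])cc3C2=O)cc1.[Cu:1]<-1(<-[NH](C)CC[NH:2]1C)[N:6]1CCCC1=[O:4]>>[Cu:1]<-1([N:6]2C(CCC2)=[O:4])(<-[NH:2](C)CC[NH]1C)([c:3]1ccc2c(c1)C(N(c1ccc(cc1)N(C)C)C2)=O)[Br:5]`. Start at the dimethylamino group at one end of the aryl halide and cross its benzene ring to the lactam nitrogen. That nitrogen sits in a five-membered ring fused to a second benzene ring, and this second ring carries Br5 on C3. The other drawn molecule holds Cu1. The ligands of Cu1 at the start include dimethylethylenediamine and a deprotonated pyrrolidinone. In the pyrrolidinone ring, N6 is bonded to Cu1, and O4 is the carbonyl oxygen on the neighbouring carbon. H2 sits on one diamine nitrogen. In kind, the step is an oxidative addition of an aryl halide to a neutral copper complex. As the drawing has it, Cu1-C3 and Cu1-Br5 form while C3-Br5 breaks. A neural network potential named OrbMol v2 provided the energies and geometries.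

A few things stay open in the drawing. Are the two partners one unit or separate at the start? The two molecules make up a single complex at the start. At the start the aryl halide lies beside the complex and is not bound to Cu1, so the barrier holds its whole approach. What spin state goes with the copper here? The complex was taken as a singlet throughout. Does the amine hydrogen keep its contact with the carbonyl oxygen along the way? The distance H2···O4 is 1.9 Å in the reactant form, 1.9 Å at the transition state and 2.0 Å in the product form.

Now the geometry, beginning on the aryl side. C3-Br5 moves from 1.90 Å through 2.28 Å at the transition state to 2.97 Å. The metal's new neighbours come next. Cu1-C3 is 2.01 Å in the transition structure and 1.90 Å in the product form. At the saddle point Cu1-Br5 is 2.35 Å, in the product form 2.33 Å. Then the angles around copper. At the transition state the angle C3-Cu1-Br5 is 62°, in the product form 89°. The angle N6-Cu1-C3 runs from 93° at the saddle point to 83° in the product form. Cu1-N6 goes from 1.99 Å at the saddle point to 1.90 Å in the product form.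

On to the energies. OrbMol v2 was fitted to ωB97M-V/def2-TZVPD; a small network taught at that level on like steps corrected its electronic energies. Zero-point energy is left out of the electronic energies. The scale is gas-phase electronic energy, from the starting form, save where noted. The step takes a climb of 21.9 kcal/mol in electronic energy to the saddle point, and it carries a free energy barrier of 20.2 kcal/mol at 298 K and one atmosphere (low modes after Grimme). One arrangement and conformer of the partners was followed, and a lower one is not ruled out. Counted from the start, the final form is 13.7 kcal/mol higher in electronic energy. In free energy at 298 K the end lies at 11.6 kcal/mol against the start. The thermal terms stem from the potential without the correction. One nitrogen of the chelating ligand is held only loosely by copper once this step has ended.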